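In `C[Si](C)(C)[N:4]=[N+:9]=[N-:2].CS[C:7]#[CH:1]>>CS[c:7]1[n:2][n:9][n:4]([Si](C)(C)C)[cH:1]1` the bonds N4-C1 and N2-C7 have to be made, and none has to be broken outright. N4-N9, N9-N2 and C1-C7 stay in place, each with a bond order that goes down. As drawn, from left to right, this step is a 1,3-dipolar cycloaddition of an azide to an alkyne.

What is the azide? It is `C[Si](C)(C)[N:4]=[N+:9]=[N-:2]`, a chain of three nitrogen atoms running N4, N9, N2. N9 stands in the middle of the chain and carries the formal plus charge. N2 stands at the open end and carries the formal minus charge. N4 stands at the other end and bears the trimethylsilyl group, a silicon atom with three methyl groups. N4-N9 and N9-N2 are both drawn as double bonds.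

What is the alkyne? It is `CS[C:7]#[CH:1]`, with C1 and C7 joined by a triple bond. C1 is the terminal carbon and bears one hydrogen. C7 bears a sulfur atom, and that sulfur bears a methyl group. The alkyne has no other substituent.

Which end meets which carbon? N4, with the trimethylsilyl group on it, joins C1, the carbon with the hydrogen. N2, the bare end of the azide, joins C7, the carbon with the sulfur. Each of the two new bonds thus links one end of the azide chain to one carbon of the alkyne.

What comes out? The product is `CS[c:7]1[n:2][n:9][n:4]([Si](C)(C)C)[cH:1]1`, which holds a ring of five atoms. Going round it, one meets C7, N2, N9, N4 and C1, and C1 is joined back to C7. The ring has three nitrogen atoms in a row and two carbon atoms side by side.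

What stands on that ring? N4 keeps the trimethylsilyl group, and its ring neighbour C1 keeps the hydrogen. C7 keeps the sulfur with its methyl group, and its ring neighbour N2 bears no group. N9 bears none either. The two groups stand on N4 and C7, with C1 between them.

At the saddle point the reacting atoms N4, N9, N2, C7 and C1 form a ring of five atoms.

At B3LYP-D3(BJ)/def2-SVP in the gas phase: electronic energies, counted from the complex of the two partners; a bond's progress is the share made of its change in Wiberg bond order between the path's two ends. 21.3 kcal/mol up to the saddle point, -59.5 kcal/mol from end to end of the path. At the saddle point N4-C1 measures 2.09 Å (bond order 0.33) and N2-C7 measures 2.25 Å (bond order 0.28).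

At the saddle point the two forming bonds have come 24% of their way on the mean; its class, 145 steps computed alike, has a median of 22%, with eight of ten from 21% to 24%: this step lies at the upper edge of that span, within a point of its end. Halved at the median of their reaction energies, -66.6 kcal/mol, these steps show a median of 21% at the saddle points of the more downhill half and of 22% in the other half: within a point of each other: in this class the two halves do not part; this step is of the less downhill half. Its class beside two others computed alike, in the order of their median reaction energies; each gives that median and the median of how far the bonds have come at the saddle points: this step's own class, 145 steps: -66.6 kcal/mol, 22%; 54 steps of the kind a ring closure of an alpha-diazoimine to a 1,2,3-triazole: -22.4 kcal/mol, 20%; 408 steps of the kind a cheletropic loss of sulfur dioxide from a 3-sulfolene to a diene: +1.1 kcal/mol, 54%. On a next step of this step's class allow for 2 points to either side of the class's median: eight of ten or more of its steps lie within that. At the more reliable ωB97M-V/def2-TZVP the median reaction energy for the cheletropic loss of sulfur dioxide from a 3-sulfolene to a diene would be about +14 kcal/mol in place of +1.1 kcal/mol.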